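The bonds to be made and broken are those between the named atoms of the reaction `[H]/[N:3]=[C:1](O)/[CH:7]=[CH:5]/N.C=[CH2:4]>>C=[CH:4][CH:5](N)/[CH:7]=[C:1](/O)[NH2:3]`. The steps classed with this one are steps that start from two molecules, taken from a public data set and computed anew; they share one pattern of bonds with it: a carbon-carbon bond forms, a hydrogen-nitrogen bond forms, a carbon-hydrogen bond breaks, a carbon-carbon single bond becomes a double bond, a carbon-carbon double bond becomes a single bond and a carbon-nitrogen double bond becomes a single bond. In the steps of one class the same bonds change and the same ones share an atom; the members have at most 9 non-hydrogen atoms. The chain molecule runs N3, C1, C7, C5. N3 carries one hydrogen and is double-bonded to C1. C1 also bears a hydroxyl group and is joined by a single bond to C7. C7 carries one hydrogen and is double-bonded to C5, and C5 bears one hydrogen and an amino group. The other molecule is ethene: C4 bears H4 and a second hydrogen, and is double-bonded to an unlabelled methylene carbon. Neither molecule as drawn holds a ring or a formal charge. In the same step, C5-C4 forms, C4-H4 breaks and N3-H4 forms, with H4 passing from C4 to N3. Within the chain, C1-N3 drops to a single bond, C1-C7 rises to a double bond and C5-C7 drops to a single bond. At the saddle point the reacting atoms form a ring of six atoms: C5, C4, H4, N3, C1 and C7. New in the product are a vinyl group on C5, made of C4 and the methylene carbon, and an amino group on C1, with N3 now bearing the former H4. On geometries from B3LYP-D3(BJ)/def2-SVP throughout: electronic energies in the gas phase, with barriers from the separated molecules. The barrier of this step: 42.1 kcal/mol at M06-2X/def2-TZVP; 42.6 kcal/mol at ωB97M-V/def2-TZVP; the move, +0.5 kcal/mol. The class's own record, 51 steps computed alike: a median move of +0.7 kcal/mol, eight of ten from -0.1 kcal/mol to +1.1 kcal/mol: this step lies inside that span. Here the allowance outweighs the class's median move, +0.7 kcal/mol; take the barrier at M06-2X/def2-TZVP of a next step computed alike and add the median of its class; the barrier at ωB97M-V/def2-TZVP should lie within 0.8 kcal/mol of that: eight of ten or more of the counted steps lay inside. Left as it stands, this step's 42.1 kcal/mol at M06-2X/def2-TZVP lies 0.5 kcal/mol from its barrier at ωB97M-V/def2-TZVP; adding the median gives 42.8 kcal/mol and leaves 0.2 kcal/mol: within the allowance. The 51 steps counted include this step.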